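Groups at the reacting atoms, read off the drawing: a dimethylsilyl group on one oxygen, a trifluoromethyl group on the carbon that bears this oxygen, and a cyanomethyl group on the carbonyl carbon at the other end of the chain: `C[SiH:5](C)[O:9]/[C:7](C(F)(F)F)=[CH:8]\[C:3](CC#N)=[O:1]>>C[SiH:5](C)[O:1]/[C:3](CC#N)=[CH:8]\[C:7](C(F)(F)F)=[O:9]`

The step drawn here, read from left to right, is a 1,5-shift of a silyl group between the two oxygens of a silyl enol ether of a 1,3-dicarbonyl compound.

In the reactant, Si5 carries two methyl groups and one hydrogen, and its one bond to the chain runs to O9. O9 sits on C7, which also bears the trifluoromethyl group and a double bond to C8. C8 carries one hydrogen and links C7 to C3. C3 bears the cyanomethyl group, a methylene carbon with the cyano group at its end, and it holds O1 as a ketone oxygen. O1 has no bond to silicon. The chain O9, C7, C8, C3, O1 holds five atoms, and as drawn O9 and C3 stand cis across the double bond between C7 and C8. No atom has a formal charge on either side.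

At silicon, O1-Si5 forms and O9-Si5 breaks. Four bonds of the chain change as well: C3-C8 rises to a double bond, C7-O9 rises to a double bond, O1-C3 drops to a single bond, and C8-C7 drops to a single bond. The trifluoromethyl and cyanomethyl groups stay on their carbons, and the two methyl groups and the hydrogen stay on Si5.

The product has the silyl group on O1. C3 now bears this silyl ether oxygen and the cyanomethyl group, C7 is a carbonyl carbon with the trifluoromethyl group, and O1 and C7 stand cis across the new double bond.

Electronic energies in the gas phase, barriers from the reactant at its lowest located minimum; both levels on geometries from B3LYP-D3(BJ)/def2-SVP. +2.1 kcal/mol: by so much this step's barrier moves from B3LYP/def2-SVP, 10.0 kcal/mol, to B3LYP-D3(BJ)/def2-SVP, 12.1 kcal/mol. Eight of ten of the 96 steps of its class computed alike show a move between -0.8 kcal/mol and +0.4 kcal/mol, with a median of -0.3 kcal/mol: this step lies over the upper end of that span. A small median move, -0.3 kcal/mol: what counts on a next step of this class computed alike is the allowance, 0.7 kcal/mol around the barrier at B3LYP/def2-SVP with the median added: it held in eight of ten or more of these steps. On this step itself 10.0 kcal/mol with the median added gives 9.7 kcal/mol, 2.4 kcal/mol from the 12.1 kcal/mol at B3LYP-D3(BJ)/def2-SVP: outside that allowance; with nothing added the two barriers lie 2.1 kcal/mol apart; this step is itself among the 96 steps counted.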